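What has to happen to the atoms in `CC(C)C[C:9](=[O:2])[CH:10]=[C:8]=[O:5].C[C:3](C(F)(F)F)=[O:4]>>CC(C)C[C:9]1=[CH:10][C:8](=[O:5])[O:4][C@@:3](C)(C(F)(F)F)[O:2]1`?

Two bonds have to be made, O2-C3 and C8-O4, and each of them joins one molecule to the other. As drawn, from left to right, this step is a [4+2] cycloaddition of an alpha-oxoketene with a carbonyl compound to a 1,3-dioxin-4-one.

Take the ketene partner, `CC(C)C[C:9](=[O:2])[CH:10]=[C:8]=[O:5]`, and read along its chain. C9 is a ketone carbon: it is doubly bonded to O2 and carries the isobutyl group on one side and C10 on the other. C10 bears one hydrogen and is doubly bonded to C8. C8 is the central carbon of the ketene unit, with O5 doubly bonded to it. The atoms O2, C9, C10 and C8 make up the four-atom part of the cycloaddition.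

The other molecule, `C[C:3](=[O:4])C(F)(F)F`, is a ketone as well. C3 is doubly bonded to O4 and carries a methyl group and a trifluoromethyl group. C3 and O4 make up the two-atom part.

O2 attaches to C3, and O4 attaches to C8. In the same step O2-C9 drops to a single bond, as do C3-O4 and C10-C8, while C9-C10 rises to a double bond.

What is new in `CC(C)C[C:9]1=[CH:10][C:8](=[O:5])[O:4][C@@:3](C)(C(F)(F)F)[O:2]1` is a six-membered ring of O2, C3, O4, C8, C10 and C9. C3 now bears two ring oxygens beside its methyl and trifluoromethyl groups, which makes it a stereocentre, drawn with one configuration. C8 now bears O4 beside its carbonyl oxygen O5, and the isobutyl group sits on the ring double bond at C9.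

The geometries come from B3LYP-D3(BJ)/def2-SVP; the barriers, electronic energies in the gas phase, count from the complex of the two partners. A complex of the two molecules lies 11.8 kcal/mol below them at B3LYP-D3(BJ)/def2-SVP, and the saddle point 4.2 kcal/mol below them: counted from the separated molecules the barrier would be negative, so the barriers here count from the complex. The depth of the complex is no sharp number here: in a double-zeta basis close partners borrow each other's basis functions, and that lowers both the complex and the transition state by a few kcal/mol against the separated molecules. +2.9 kcal/mol: by so much this step's barrier moves from B3LYP-D3(BJ)/def2-SVP, 7.6 kcal/mol, to ωB97M-V/def2-TZVP, 10.5 kcal/mol. Over 248 steps of the class, computed alike, that change has a median of +3.2 kcal/mol; its middle eight tenths run from +2.1 kcal/mol to +3.8 kcal/mol: this step lies inside that span. For a next step of this class computed alike: add the class's median to the barrier at B3LYP-D3(BJ)/def2-SVP and allow for 1.1 kcal/mol: in eight of ten or more of these steps the sum lay that near the barrier at ωB97M-V/def2-TZVP. For this step the sum is 10.8 kcal/mol and the barrier at ωB97M-V/def2-TZVP 10.5 kcal/mol: 0.3 kcal/mol apart, within the allowance; with nothing added the two barriers lie 2.9 kcal/mol apart; this step is itself among the 248 steps counted.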